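Let us begin with the drawing, and with what sits around the reacting atoms: `c1cccc2n[c:2]([Cl:5])c(cc21)[C@H]1N(C(/C=C/c2ccc(OC)cc2)=O)N=C(O1)c1ccc([N+](=O)[O-])cc1.c1cc[n-:8]n1>>c1c2c(n[c:2](-[n:8]3cccn3)c1[C@H]1N(C(=O)/C=C/c3ccc(OC)cc3)N=C(O1)c1ccc([N+](=O)[O-])cc1)cccc2.[Cl-:5]`. We see Cl5 on C2. One ring neighbour of C2 is a ring nitrogen, and the other is a ring carbon that carries a five-membered ring with two nitrogens and one oxygen. The pyrazolide brings N8, the atom with the formal negative charge, and N8 stands beside a second ring nitrogen. C2-N8 forms and C2-Cl5 breaks.

In kind, the step is an attack by an anion at an aromatic carbon that bears a halogen.

What should we make of this from the structures alone? One would expect the ring nitrogen beside C2 to take up negative charge. The forecaster reasoned that a delocalised stabilised anion would be less aggressive than a small hard anion. The forecaster thought that some binding between the partners would have to be given up at the saddle point. It expected a barrier above that of a small hard anion and below that of an unactivated aryl chloride. The forecaster reasoned that a stabilised nucleophile should need a well developed incoming bond before charge could flow into the ring. The departing bond was expected to be clearly stretched as chloride began to take up charge.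

Now we go to the board with the saddle point itself. The optimised structure shows C2-N8 measuring 1.97 Å and C2-Cl5 at 1.79 Å in the transition structure. Beside these we put a C2-Cl5 distance of 1.74 Å in the path's first minimum and a C2-N8 distance of 1.42 Å at the path's product end. For the incoming bond, the blind forecast of 1.87 Å for C2-N8 at the saddle point proved 0.10 Å too short. The guess of 2.05 Å for C2-Cl5 was 0.26 Å too long.

We also want bond orders. Bond orders (Wiberg) and charges were taken from GFN2-xTB. The saddle point carries a bond order of 0.40 for C2-N8 at the saddle, beside a bond order of 0.90 for C2-Cl5.

Which partner gives electrons? The pyrazolide has given up charge at the saddle point, and the substrate has taken up charge at the saddle point.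

How high is the climb? Energies are gas-phase electronic energy, measured from the complex of both partners, unless noted. Both geometries and energies stem from OrbMol v2, which is a neural network potential. For this step we arrive at a barrier that comes to 8.9 kcal/mol. As to the height, the blind forecast of 17.0 kcal/mol for the barrier ended up 8.1 kcal/mol too high. The barrier rests on one starting conformer.

Where does the step finish? On the board we write a reaction energy of -36.7 kcal/mol between the two end minima, where the products remain together as one complex. The potential approximates ωB97M-V in def2-TZVPD. The energy of the saddle point was lowered by three tenths of a kcal/mol, a correction fitted to DFT on steps of this kind.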